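Read off the structures as drawn, `C[C:8]1=[N+:5]([O-:3])CCC1.C[N:1]=[CH2:9]>>C[C@:8]12CCC[N:5]1[O:3][CH2:9][N:1]2C` carries a methyl group on C8 and a methyl group on N1, and C9 is a methylene end with two hydrogens. The step drawn here, read from left to right, is a 1,3-dipolar cycloaddition of a nitrone to an imine. The nitrone `C[C:8]1=[N+:5]([O-:3])CCC1` is a five-membered ring of C8, N5 and three methylene groups, which form an unbranched chain from C8 to N5. C8 bears its methyl group and the neighbouring ring methylene, and it is joined to N5 by a double bond. N5 carries a formal positive charge and bears O3, which carries a formal negative charge. The three atoms C8, N5 and O3 are the nitrone's contribution to the reaction, with N5 in the middle. The imine `[CH2:9]=[N:1]C` contributes its two doubly bonded atoms, N1 and C9. Neither C8 nor N1 bears a hydrogen. Two bonds form: C8-N1 joins the ring carbon of the nitrone to the nitrogen of the imine, and O3-C9 joins the nitrone oxygen to the methylene carbon of the imine. C8-N5 drops to a single bond, and N1-C9 drops to a single bond. N5-O3 is drawn as a single bond on both sides of the arrow. The product `C[N:1]1[CH2:9][O:3][N:5]2CCC[C@:8]12C` is drawn without formal charges and holds a new five-membered ring of C8, N1, C9, O3 and N5, which shares C8-N5 with the original ring. C8 now bears four groups other than hydrogen and is drawn with a defined configuration. Both barriers are electronic energies in the gas phase, counted from the separated molecules, on geometries from B3LYP-D3(BJ)/def2-SVP. Between B3LYP/def2-SVP and B3LYP-D3(BJ)/def2-SVP this step's barrier moves by -8.7 kcal/mol: from 16.7 kcal/mol to 8.0 kcal/mol. That move has a median of -8.0 kcal/mol in its class (47 steps computed alike) and runs from -8.9 kcal/mol to -6.7 kcal/mol in eight of ten: this step lies inside that span. A next step of this class computed alike: its barrier at B3LYP/def2-SVP plus the class's median, give or take 1.3 kcal/mol, is what to expect at B3LYP-D3(BJ)/def2-SVP: it held in eight of ten or more of these steps. For this step the sum is 8.7 kcal/mol and the barrier at B3LYP-D3(BJ)/def2-SVP 8.0 kcal/mol: 0.7 kcal/mol apart, within the allowance; without the median added the miss is 8.7 kcal/mol; this step is itself among the 47 steps counted.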